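`[N-:9]=[N+:8]=[O:4].C/[CH:1]=[CH:2]\CC#N>>C[C@@H:1]1[N:9]=[N:8][O:4][C@@H:2]1CC#N`

`[N-:9]=[N+:8]=[O:4].C/[CH:1]=[CH:2]\OC(F)(F)F>>C[C@@H:1]1[N:9]=[N:8][O:4][C@@H:2]1OC(F)(F)F`

Read from left to right, both reactions drawn here are of one class: each is a 1,3-dipolar cycloaddition of nitrous oxide to an alkene.

What stays the same in both reactions is the reagent and the framework that it meets. Nitrous oxide is a chain of three atoms, N9, N8 and O4, with a formal negative charge on N9 and a formal positive charge on N8. Its partner is in each case an alkene with a double bond C2-C1, one hydrogen on each of these carbons, and a methyl group on C1. In both reactions, two bonds form: O4-C2 and N9-C1. C2-C1 drops to a single bond, O4-N8 drops to a single bond, and no bond breaks. The one group that is changed sits on C2 itself, an atom that acquires a new bond. In the cyanomethyl member it is a methylene carbon bearing a cyano group. In the trifluoromethoxy member it is an oxygen bonded to C2 and carrying a trifluoromethyl group. Each product is a neutral five-membered ring of C1, C2, O4, N8 and N9 with a nitrogen-nitrogen double bond, the methyl group on C1 and the changed group on C2, both ring carbons being stereocentres.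

One set of geometries, from B3LYP-D3(BJ)/def2-SVP, serves both levels; either member's barrier starts from the separated molecules; a gap is called only where it is larger than 1.0 kcal/mol; electronic energy and the gas phase apply to every barrier here.

The barriers at B3LYP-D3(BJ)/def2-SVP are 23.3 kcal/mol for the cyanomethyl member and 24.8 kcal/mol for the trifluoromethoxy member; the gap is 1.5 kcal/mol, and the lower barrier is the cyanomethyl member's.

At ωB97M-V/def2-TZVP one finds a barrier of 28.6 kcal/mol for the cyanomethyl member and of 30.4 kcal/mol for the trifluoromethoxy member; between the two lies a gap of 1.8 kcal/mol, the cyanomethyl member being the lower.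

Going from B3LYP-D3(BJ)/def2-SVP to ωB97M-V/def2-TZVP, the barrier of the cyanomethyl member moves by +5.3 kcal/mol, that of the trifluoromethoxy member by +5.6 kcal/mol; with its sign, as the trifluoromethoxy member's barrier less the cyanomethyl member's, the gap reads +1.5 kcal/mol and then +1.8 kcal/mol: a move of 0.3 kcal/mol.

Across 245 counted pairs of 216 reactions in this class, the median size of a barrier's move is 5.4 kcal/mol, that of a gap's move 0.4 kcal/mol; 0.8 kcal/mol or less is the move of eight gaps in ten; the order that is called at B3LYP-D3(BJ)/def2-SVP, in 136 pairs, stands at ωB97M-V/def2-TZVP in 110, is turned round in none and is too close to call in 26; this pair is one of those counted.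

Where a further pair of the class comes in, the gap at ωB97M-V/def2-TZVP is estimated as the gap at B3LYP-D3(BJ)/def2-SVP, plus or minus 0.8 kcal/mol in eight cases of ten; a single barrier is another matter: its median move, 5.4 kcal/mol, is at least twice the gap's, 0.4 kcal/mol; how true either level is lies outside these numbers.

This pair's gap moves by 0.3 kcal/mol, within the allowance of 0.8 kcal/mol; the cyanomethyl member has the lower barrier at B3LYP-D3(BJ)/def2-SVP and at ωB97M-V/def2-TZVP alike: the order holds.

How often such an estimate holds was counted on some computed cases of the class; for further cases it may hold less often.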